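In `Fc1ccccc1C[C:3]#[CH:9].C[BH:2]C>>C[B:2](C)[C:3](Cc1ccccc1F)=[CH2:9]`, the alkyne carbon C9 carries one hydrogen and nothing else, while C3 carries a methylene group that leads to a benzene ring with fluorine on the ring carbon next to the point of attachment. B2 carries two methyl groups and H2.

What changes between the two sides as drawn? On the right, B2 is bonded to C3 and the former H2 to C9, so C3 keeps its methylene group and C9 ends up with two hydrogens. Two bonds form, C3-B2 and C9-H2, and one breaks, B2-H2. C3-C9 is drawn triple on the left and double on the right.

As drawn, from left to right, this step is a hydroboration of an alkyne by a free monomeric borane, boron and hydrogen adding to one side over four centres.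

Where do the structures of this path come from? The saddle point and the minima on both sides were optimised at B3LYP-D3(BJ)/def2-SVP, and every other level named below is a single point on those geometries.

Two questions are open. What does going to each other level do to the barrier? And what barrier stands at each level? Barriers are counted from the complex of the two partners; unless something else is named they are given in electronic energy, in the gas phase, at B3LYP-D3(BJ)/def2-SVP.

Take the shifts, beginning with the level that changes the basis set alone. Going from B3LYP-D3(BJ)/def2-SVP to B3LYP-D3(BJ)/def2-TZVP//B3LYP-D3(BJ)/def2-SVP, in electronic energy in the gas phase, raises the barrier, counted from the complex of the two partners, by 3.0 kcal/mol.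

The next level keeps that basis set and takes another functional. Going from B3LYP-D3(BJ)/def2-SVP to PBE0-D3(BJ)/def2-TZVP//B3LYP-D3(BJ)/def2-SVP, in electronic energy in the gas phase, lowers the barrier, counted from the complex of the two partners, by 3.9 kcal/mol.

The remaining two levels share a third functional and differ in their basis sets. Going from B3LYP-D3(BJ)/def2-SVP to ωB97X-D/6-311+G(d,p)//B3LYP-D3(BJ)/def2-SVP, in electronic energy in the gas phase, raises the barrier, counted from the complex of the two partners, by 1.3 kcal/mol. For the other member of this pair, going from B3LYP-D3(BJ)/def2-SVP to ωB97X-D/def2-TZVP//B3LYP-D3(BJ)/def2-SVP, in electronic energy in the gas phase, raises the barrier, counted from the complex of the two partners, by 1.1 kcal/mol.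

With the shifts settled, what does the barrier itself come to at each level? The reference point is a 5.1 kcal/mol barrier in electronic energy above the complex of the two partners at B3LYP-D3(BJ)/def2-SVP in the gas phase. The first of the other levels leaves the complex facing an 8.1 kcal/mol barrier in electronic energy above the complex of the two partners at B3LYP-D3(BJ)/def2-TZVP//B3LYP-D3(BJ)/def2-SVP in the gas phase. In the second place stands a 1.2 kcal/mol barrier in electronic energy above the complex of the two partners at PBE0-D3(BJ)/def2-TZVP//B3LYP-D3(BJ)/def2-SVP in the gas phase. The pair that shares a functional opens with a 6.4 kcal/mol barrier in electronic energy above the complex of the two partners at ωB97X-D/6-311+G(d,p)//B3LYP-D3(BJ)/def2-SVP in the gas phase. It closes with a 6.2 kcal/mol barrier in electronic energy above the complex of the two partners at ωB97X-D/def2-TZVP//B3LYP-D3(BJ)/def2-SVP in the gas phase.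

One question is left, and it concerns the two ends of the path, the complex and the product with its new C3-B2 and C9-H2 bonds. What separates them in energy at each level? The sequence of levels stays as it was and begins with a -48.3 kcal/mol reaction energy in electronic energy between the minima at the two ends of the path at B3LYP-D3(BJ)/def2-SVP in the gas phase. Then comes a -45.1 kcal/mol reaction energy in electronic energy between the minima at the two ends of the path at B3LYP-D3(BJ)/def2-TZVP//B3LYP-D3(BJ)/def2-SVP in the gas phase. The third entry is a -49.8 kcal/mol reaction energy in electronic energy between the minima at the two ends of the path at PBE0-D3(BJ)/def2-TZVP//B3LYP-D3(BJ)/def2-SVP in the gas phase. The fourth entry is a -47.3 kcal/mol reaction energy in electronic energy between the minima at the two ends of the path at ωB97X-D/6-311+G(d,p)//B3LYP-D3(BJ)/def2-SVP in the gas phase. The sequence ends with a -46.8 kcal/mol reaction energy in electronic energy between the minima at the two ends of the path at ωB97X-D/def2-TZVP//B3LYP-D3(BJ)/def2-SVP in the gas phase.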